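On seeing the two reactants, `C[C:7](N)=[O:8]` and `C[C:3](=O)[O:4]O`, the forecaster thought of an exchange among four atoms closed into a small ring. As drawn, the product `C[C:3](=O)[O:8][C:7](C)(N)[O:4]O` has two new bonds: O4-C7 forms and C3-O8 forms. C3-O4 breaks, and C7-O8 drops to a single bond. The reacting atoms C3, O4, C7 and O8 make up a ring of four atoms at the transition state.

The forecaster reasoned that such a ring, with no proton relay to ease it, should be costly to reach. It reasoned further that separating charge without a surrounding medium would add to the cost, and that contacts between the two molecules might give a little of it back. From four-centre acyl transfers of this type the forecaster judged where the barrier should fall.

On the geometry, the forecaster argued that the amino group should make O8 a fairly good nucleophile, so that C3-O8 was expected to be close to its final length. The forecaster thought that the same donation should leave C7 a poor electrophile, so that O4-C7 was expected to remain long. The forecaster assumed a product higher in energy than the reactants, and it reasoned that the transition state should therefore be late.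

The energies are electronic energies at B3LYP-D3/TZVP in the gas phase, each side as the set optimised it, each molecule on its own: the energies and the saddle point come from the RGD1 data set, which assigned the saddle point to this reaction with a trained classifier and reports no path followed from it at a DFT level. Ours are the bond orders (Wiberg, IAO basis) and the IAO charges, at B3LYP-D3(BJ)/def2-SVP on the set's geometries.

The geometry of the saddle point comes before the energies. The bond from the hydroperoxy oxygen to the amide carbon appears in the optimised structure with O4-C7 measuring 1.99 Å at the transition state. On this distance, the forecast of 1.95 Å for O4-C7 was 0.04 Å too short, which counts as a hit. The bond from the amide oxygen to the acyl carbon is next, and the same structure has C3-O8 measuring 1.60 Å. The forecast of 1.55 Å for C3-O8 was 0.05 Å too short, which counts as a hit. The two new bonds can be set side by side: C3-O8 at the transition state, 1.60 Å, is shorter than O4-C7, 1.99 Å. The breaking bond completes the ring, with C3-O4 measuring 1.79 Å at the transition state.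

The bond orders describe the same single picture in another currency. For the two new bonds, the bond order of O4-C7 at the transition state, 0.30, is smaller than that of C3-O8, 0.63. The bond that breaks shows a bond order of 0.47 for C3-O4 at the transition state, and the former carbonyl of the amide shows a bond order of 1.17 for C7-O8. Expressed as shares of each bond's change between reactant and product: O4-C7 has made 32% of its change in bond order, C3-O8 has made 56% of its change in bond order, and C3-O4 has made 57% of its change in bond order. Two statements on relative advancement are supported: at the transition state, O4-C7 is less advanced than C3-O8, and at the transition state, O4-C7 is less advanced than C3-O4. These compare numbers at one structure and say nothing about what happens between the three structures at hand. Over the whole ring, on average the three forming and breaking bonds stand at 48% of their change in bond order at the transition state. As to where the saddle point stands between the two sides, the blind forecast that the transition state would be late does not hold: the transition state is central.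

The energies remain. For the product side the data set yields a reaction energy that comes to 6.6 kcal/mol. The way back is characterised by a reverse barrier above the product that comes to 31.2 kcal/mol. In the forward direction the calculation finds a 37.8 kcal/mol barrier above the separate reactants. Concerning this height, the blind forecast of 43.0 kcal/mol for the barrier was 5.2 kcal/mol too high.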